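Which bonds have to be made and broken here, and between which labelled atoms? Read them off the drawing: `CS(=O)(=O)[C-:7]([N+:4](C)=[CH2:2])[C:6](C1OCCO1)=[O:9]>>CS(=O)(=O)[C:7]1=[C:6](C2OCCO2)[O:9][CH2:2][N:4]1C`. As drawn, from left to right, this step is a ring closure of an acyl azomethine ylide to a 4-oxazoline.

One bond is new on the product side: C2-O9, which joins the methylene carbon to the carbonyl oxygen. Which bonds are gone? None breaks outright, but two double bonds are lost as double bonds: N4-C2 drops to a single bond, and C6-O9 drops to a single bond. C7-C6 rises to a double bond.

Now look at the left side. What is the reactant? It is an open chain with two formal charges, positive on N4 and negative on C7. N4 carries a methyl group and is bonded to C7, and its double bond goes to C2, a methylene end with two hydrogens. C7 has three partners: N4, C6 and the sulfur of a methylsulfonyl group. C6 is a ketone carbon, and its remaining partner is the dioxolane ring, attached through the ring carbon that stands between the two ring oxygens.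

And the right side? The product is neutral, and its five-membered ring runs through C7, C6, O9, C2 and N4. C2 now stands between O9 and N4. The methylsulfonyl group sits on the ring carbon next to nitrogen, and the dioxolane ring sits on the ring carbon next to oxygen.

The energies are electronic, in the gas phase; both levels are run on one set of geometries, from B3LYP-D3(BJ)/def2-SVP; by reaction energy is meant the difference between the reactant and the product, each at its lowest located minimum. From B3LYP/def2-SVP to B3LYP-D3(BJ)/def2-SVP this step's reaction energy goes from -9.2 kcal/mol to -7.5 kcal/mol: the reaction energy shifts by +1.7 kcal/mol. For this class (55 counted steps), the median shift is +1.0 kcal/mol, with eight of ten between +0.4 kcal/mol and +1.7 kcal/mol; among those counted, this step lies at the upper end of that span. Given a further step of the class, its reaction energy at B3LYP/def2-SVP plus 1.0 kcal/mol stands for the one at B3LYP-D3(BJ)/def2-SVP, allowing 0.7 kcal/mol, as far as that span reaches from the median; what the margin covers is the shift's spread among the counted steps, not the error of either level; the margin, 0.7 kcal/mol, is more than half of the median's 1.0 kcal/mol: the rule tells which way the reaction energy shifts rather than by how much. This step by the rule: -9.2 kcal/mol plus 1.0 kcal/mol comes to -8.2 kcal/mol; at B3LYP-D3(BJ)/def2-SVP the calculation gives -7.5 kcal/mol, 0.7 kcal/mol away, inside the margin; taken over unchanged, the value at B3LYP/def2-SVP would lie 1.7 kcal/mol from the one at B3LYP-D3(BJ)/def2-SVP. B3LYP-D3(BJ)/def2-SVP puts this step's reaction energy too high: on the same geometries ωB97M-V/def2-TZVP gives -15.0 kcal/mol.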